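The bonds to be made and broken are read off the labelled reaction `C[CH:6]1[O:7]N[C:9](=O)[CH2:8]1>>C[CH:6]=[CH2:8].O=[C:9]1N[O:7]1`. In this step, as in every member of its class, a carbon-oxygen bond forms, a carbon-carbon bond breaks, a carbon-oxygen bond breaks and a carbon-carbon single bond becomes a double bond; the members are steps that start from one molecule, all from two public data sets and recomputed here. For the class it counts which bonds change and which of them share an atom, nothing else in the molecule; no member has more than 10 non-hydrogen atoms.

Among the labelled atoms, C9-O7 forms, C8-C9 breaks, C6-O7 breaks and C6-C8 rises to a double bond. The reactant `C[CH:6]1[CH2:8][C:9](=O)N[O:7]1` is one five-membered ring made up of C6, O7, a nitrogen, C9 and C8. C6 is a ring carbon bearing a methyl group and one hydrogen, and it is bonded to O7 and C8. O7 stands between C6 and the ring nitrogen, which carries one hydrogen and is bonded to C9 on its other side. C9 is a carbonyl carbon, with a doubly bonded oxygen outside the ring. C8 is a methylene group between C9 and C6. At the saddle point, the reacting atoms C6, O7, C9 and C8 form a ring of four atoms. One molecule gives two. One product is propene, `[CH2:8]=[CH:6]C`, in which C6 bears the methyl group and one hydrogen and C8 is a methylene end. The other, `O=[C:9]1N[O:7]1`, is a new three-membered ring of C9, O7 and the nitrogen, with C9 bearing the carbonyl oxygen. All three structures are neutral, with no formal charge on any atom.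

Electronic energies in the gas phase, barriers from the minimum at the reactant end of the path; both levels on geometries from B3LYP-D3(BJ)/def2-SVP. This step's barrier reads 84.7 kcal/mol at M06-2X/def2-TZVP and 83.9 kcal/mol at ωB97M-V/def2-TZVP, a move by -0.8 kcal/mol. That move has a median of -2.2 kcal/mol in its class (343 steps computed alike) and runs from -3.1 kcal/mol to -0.5 kcal/mol in eight of ten: this step lies inside that span. What carries over to a next step computed alike is the barrier at M06-2X/def2-TZVP plus the class's median, with an allowance of 1.7 kcal/mol, as an estimate of the barrier at ωB97M-V/def2-TZVP: eight of ten or more of the counted steps lay inside. With nothing added this step's barriers at M06-2X/def2-TZVP and at ωB97M-V/def2-TZVP lie 0.8 kcal/mol apart; once the median is added the distance is 1.4 kcal/mol (the sum: 82.5 kcal/mol): within the allowance; here the barrier at M06-2X/def2-TZVP taken as it is lies nearer than the sum. The 343 steps counted include this step.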